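In the reactant `C[N+:9](C)([CH2:3][C:4](N1CCCC1)=[CH2:5])[O-:6]`, the positively charged nitrogen N9 bears two methyl groups, the negatively charged oxygen O6 and the methylene carbon C3; C3 is joined to C4, which carries a pyrrolidine ring through the ring nitrogen and is double-bonded to the terminal methylene carbon C5. The product side is `C[N:9](C)[O:6][CH2:5][C:4](N1CCCC1)=[CH2:3]`. The step drawn here, read from left to right, is a [2,3]-Meisenheimer rearrangement of an allylic amine oxide.

The reactant is one overall neutral molecule with two formal charges, one on N9 and one on O6, and an allylic chain runs from N9 through C3 and C4 to C5. The product is one molecule as well, a hydroxylamine derivative with no formal charges. One new bond stands on the product side: C5-O6, which joins the oxygen to the carbon that was the terminal methylene of the reactant. One bond is gone: C3-N9, which detaches the other end of the chain from the nitrogen. In the same step, C4-C3 rises to a double bond and C5-C4 drops to a single bond. The atoms O6, N9, C3, C4 and C5 make up one connected chain in the reactant, with O6 and C5 as its two ends, and every one of these bond changes lies within it. C3 is the terminal methylene carbon of the product, and C5 is the methylene carbon bound to O6.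

Both reaction energies are taken between the reactant and the product, each at its lowest located minimum, the reactant side's energy being taken off the product side's; energies, geometries and harmonic frequencies alike come from B3LYP-D3(BJ)/def2-SVP, gas phase; the class is one in which one molecule becomes another; free energies are for ideal gases at 298.15 K, each species at 1 atm; the entropy term of a correction is minus that temperature times the change of entropy, so a loss of entropy gives it a plus sign. In electronic energy the reaction energy is -16.5 kcal/mol, in free energy -18.3 kcal/mol: this step's correction comes to -1.8 kcal/mol. The entropy term alone comes to -1.5 kcal/mol: as many molecules leave as entered, and what changes is mostly vibration; beside the entropy term stands -0.3 kcal/mol of zero-point energy and thermal enthalpy. Taking every class together, over 17,607 computed steps in which one molecule becomes another, none larger than 26 non-hydrogen atoms, the median of the corrections is +0.1 kcal/mol and four in five fall between -1.6 kcal/mol and +3.1 kcal/mol; without a class to go by, the rule by the count of molecules gives the estimate: the electronic reaction energy itself, with a margin of 3.0 kcal/mol. Among 91 counted steps of this class the median correction is -1.8 kcal/mol; -2.5 kcal/mol to -1.0 kcal/mol holds four in five; this step lies inside that range. The class's own rule puts the reaction energy in free energy of a further step of the class at its electronic reaction energy less 1.8 kcal/mol, margin 0.8 kcal/mol, that range's farthest reach from its median, which covers at least four in five of the counted steps; both margins are on the correction between the two kinds of energy, neither on the level's own error. This step by the count of molecules: -16.5 kcal/mol unchanged, against -18.3 kcal/mol from the calculation, a gap of 1.8 kcal/mol, inside the count's margin of 3.0 kcal/mol. With the class's median, -16.5 kcal/mol less 1.8 kcal/mol, the estimate for this step, -18.3 kcal/mol, meets the computed value to the tenth; on this step the class's rule is the closer of the two.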